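On seeing the two structures, the forecaster thought of a ring closure in which a three-atom unit adds across a double bond. The drawn molecules set the scene. Partner A is `C[C:9](C)=[N+:6]=[N-:3]`, which bears N3, N6 and C9, and partner B is `[CH2:1]=[C:8](C)S(C)(=O)=O`, which bears C1 and C8. In the product `C[C:9]1(C)[CH2:1][C@:8](C)(S(C)(=O)=O)[N:3]=[N:6]1` a ring of five atoms is drawn, with a nitrogen-nitrogen double bond in it. C9 carries two methyl groups. C8 carries a methyl group and the methylsulfonyl group. C1 is a plain methylene end. Two new bonds are needed: C9-C1 forms, and N3-C8 forms.

The forecaster reasoned that C9 would be the nucleophilic end of its molecule, helped by its two methyl groups. It reasoned that C1 would be the electrophilic end of the alkene, because the sulfonyl group on C8 was thought to pull electron density away. From this pairing the forecaster expected a small orbital gap, and it expected a barrier that would stay in the middle range. Against that, the forecaster argued that bringing two free molecules together should cost something. It also thought that building two fully substituted carbons, at C9 and at C8, should push the barrier up somewhat.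

On the geometry, the forecaster expected C9-C1 to be the shorter of the two new contacts at the saddle point. It expected N3-C8, which reaches a fully substituted carbon, to be noticeably longer. Both distances should still be a good way from their final values, the forecaster argued, and it pictured the nitrogen-nitrogen bond as only starting to stretch. The forecaster concluded that the transition state would sit on the early side of the path.

Now to the computed result, geometry before energy. At the saddle point the reacting atoms form a ring of five atoms, and along the path the bonds change in one stage. The optimised structure has C9-C1 measuring 2.23 Å at the transition state, against C9-C1 measuring 1.55 Å at the product end of the path. The blind forecast of 2.25 Å for C9-C1 at the transition state came out 0.02 Å too long, which counts as a hit. The other new contact comes out as N3-C8 measuring 2.38 Å, to be set beside N3-C8 measuring 1.49 Å at the product end of the path. On that distance, the blind forecast of 2.55 Å for N3-C8 at the transition state came out 0.17 Å too long.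

How far have the bonds come? A word on definitions is needed here: the bond orders are of Wiberg's kind, in the IAO basis and the charges are IAO charges, at B3LYP-D3(BJ)/def2-SVP. By that count C9-C1 has covered 34% of the way to its product bond order at the transition state, and N3-C8 has covered 23% of the way to its product bond order. Across the pair, the two forming bonds have made 28% of their change in bond order on average. The old multiple bonds show a bond order of 1.58 for C1-C8 and a bond order of 2.28 for N6-N3. As to where the saddle point lies, the blind forecast that the transition state would be early holds: the transition state is early.

The frontier orbitals can be looked at as well: the gap from the HOMO of partner B to the LUMO of partner A at B3LYP-D3(BJ)/def2-SVP, 6.7 eV, is larger than the gap from the HOMO of partner A to the LUMO of partner B at B3LYP-D3(BJ)/def2-SVP, 4.4 eV. Electron density moves between the two molecules too, and partner A has given up 0.16 e of charge at the transition state.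

That leaves the energies, and their convention comes with them: the level is B3LYP-D3(BJ)/def2-TZVP//B3LYP-D3(BJ)/def2-SVP in the gas phase and the energies are given in free energy (harmonic, 1 atm), unless something else is named; a barrier is counted from the separated molecules. For the ring closure as a whole the calculation finds a reaction energy in free energy (harmonic, 1 atm) between the separate, relaxed molecules of the two sides at B3LYP-D3(BJ)/def2-TZVP//B3LYP-D3(BJ)/def2-SVP in the gas phase that comes to -16.5 kcal/mol. The climb to the saddle point is a barrier in free energy (harmonic, 1 atm) above the separated molecules at B3LYP-D3(BJ)/def2-TZVP//B3LYP-D3(BJ)/def2-SVP in the gas phase that comes to 19.8 kcal/mol. The blind forecast of 22.0 kcal/mol for the barrier in free energy (harmonic, 1 atm) above the separated molecules at B3LYP-D3(BJ)/def2-TZVP//B3LYP-D3(BJ)/def2-SVP in the gas phase came out 2.2 kcal/mol too high. With the geometries unchanged, a better level, ωB97M-V/def2-TZVP, gives this step a reaction energy of -27.4 kcal/mol in free energy.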